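Start with what the drawing shows and ask what it leaves open. In `C=C[N:9]=[N+:6]=[N-:7]` the vinyl group sits on N9, at one end of the nitrogen chain, with N6 in the middle and N7 at the other end carrying no group at all. In `C[C:4](C)=[CH2:3]` the double bond joins C3, a methylene end, to C4, which bears two methyl groups. Each partner therefore has one substituted end and one unsubstituted end, so two ways of joining them can be drawn. Both close a five-membered ring.

One way is the substituted carbon at substituted nitrogen path, `C=C[N:9]=[N+:6]=[N-:7].C[C:4](C)=[CH2:3]>>C=C[N:9]1[N:6]=[N:7][CH2:3][C:4]1(C)C`: N9-C4 and N7-C3 form, and the product is `C=CN1N=NCC1(C)C`. The other way is the substituted carbon at terminal nitrogen path, `C=C[N:9]=[N+:6]=[N-:7].C[C:4](C)=[CH2:3]>>C=C[N:9]1[N:6]=[N:7][C:4](C)(C)[CH2:3]1`: N9-C3 and N7-C4 form, and the product is `C=C[N:9]1[CH2:3][C:4](C)(C)[N:7]=[N:6]1`. On both paths the carbon-carbon double bond drops to a single bond, and so does N9-N6. The two paths differ in one thing only: does C4, with its two methyl groups, meet the nitrogen that bears the vinyl group, or the bare one?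

The drawing fixes which atoms may join, and it carries neither an energy nor a measure of progress. Three things have to be known. How far have the new bonds come at each transition state? How high does each path stand? And what, beyond the height, separates the two saddle points?

Progress needs a yardstick, and that has to be stated: the bond orders are of Wiberg's kind, in the IAO basis, at B3LYP-D3(BJ)/def2-SVP. Take the substituted carbon at substituted nitrogen path, where the reacting atoms form a ring of five atoms at the saddle point. N9-C4 stands at 28% of its change in bond order at the transition state of the substituted carbon at substituted nitrogen path, and N7-C3 stands at 39% of its change in bond order. The rival saddle point is also a ring of five atoms, and it gets the same check. N9-C3 stands at 33% of its change in bond order at the transition state of the substituted carbon at terminal nitrogen path, and N7-C4 stands at 35% of its change in bond order.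

Those are shares of a change in bonding, and they say nothing yet about height. A height needs its terms fixed in advance: what follows is electronic energy at ωB97M-V/def2-TZVP on geometries from B3LYP-D3(BJ)/def2-SVP in the gas phase wherever nothing else is named, with each barrier counted from the separated molecules. How high, then, does each path stand? In the calculation, from the substituted carbon at terminal nitrogen path to the substituted carbon at substituted nitrogen path the barrier in electronic energy above the separated molecules at ωB97M-V/def2-TZVP//B3LYP-D3(BJ)/def2-SVP in the gas phase goes down by 1.2 kcal/mol, from 22.1 kcal/mol to 20.9 kcal/mol. What verdict does that gap carry? The substituted carbon at substituted nitrogen path is favoured over the substituted carbon at terminal nitrogen path, of the paths computed.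

A sceptic still wants to see what differs between the two saddle points, one question at a time. Where along the path do they stand? The transition state is early in both paths. How much bond making has happened by then, counting both new bonds? Here the mean share of their change in bond order that the two forming bonds have made at the transition state of the substituted carbon at terminal nitrogen path, 34%, and that at the transition state of the substituted carbon at substituted nitrogen path, 33%, are about the same. Do the two new bonds keep pace with each other on each path? The synchronicity at the transition state of the substituted carbon at terminal nitrogen path, 0.96, is larger than that at the transition state of the substituted carbon at substituted nitrogen path, 0.85.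

And how do the two five-membered rings compare once they have formed? The reaction energy in electronic energy between the separate, relaxed molecules of the two sides at ωB97M-V/def2-TZVP//B3LYP-D3(BJ)/def2-SVP in the gas phase on the substituted carbon at substituted nitrogen path, -31.2 kcal/mol, is higher than that on the substituted carbon at terminal nitrogen path, -34.1 kcal/mol.

One check remains: what does the comparison of barriers look like at the level that supplied the geometries? The barrier in electronic energy above the separated molecules at B3LYP-D3(BJ)/def2-SVP in the gas phase on the substituted carbon at substituted nitrogen path, 13.8 kcal/mol, is lower than that on the substituted carbon at terminal nitrogen path, 15.3 kcal/mol.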